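What stands on the page, before anything is assumed? The reaction as drawn is `CO[C:9]([CH:8]=[CH2:1])=[CH2:7].FC[CH:3]=[O:4]>>CO[C:9]1=[CH:8][CH2:1][C@H:3](CF)[O:4][CH2:7]1`. C9 carries the methoxy group and sits between C8 and C7, while C1 and C7 are methylene ends. C3 carries the fluoromethyl group and is double-bonded to O4. Which bonds must change? C1-C3 and C7-O4 form, and a six-membered ring closes. C8-C9 rises to a double bond, while C1-C8, C9-C7 and C3-O4 each drop to a single bond. The step drawn here, read from left to right, is a hetero-Diels-Alder reaction of a diene with a heterodienophile.

What could one foresee from the structures alone? The forecaster reasoned that the methoxy group would raise the occupied frontier orbital of the diene. It reasoned that the fluoromethyl group would lower the empty orbital of the carbonyl. The forecaster thought that C7 would be the most nucleophilic end and C3 the most electrophilic atom. It reasoned that joining C7 to O4 and C1 to C3 would leave those two sites unpaired, and that this mismatch should raise the barrier. The forecaster argued that turning two pi bonds into two sigma bonds should release energy, but that an oxygen partner would gain less than an all-carbon case.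

Every barrier needs its terms fixed first: unless something else is named, an energy here is an electronic energy at ωB97M-V/def2-TZVP on geometries from B3LYP-D3(BJ)/def2-SVP in the gas phase and a barrier is counted from the separated molecules. How high, then, is the saddle point? The calculation finds a barrier of 27.1 kcal/mol at ωB97M-V/def2-TZVP//B3LYP-D3(BJ)/def2-SVP in the gas phase, in electronic energy, above the separated molecules. The blind forecast of 26.0 kcal/mol for the barrier in electronic energy above the separated molecules at ωB97M-V/def2-TZVP//B3LYP-D3(BJ)/def2-SVP in the gas phase lies 1.1 kcal/mol under the calculated value and counts as a hit.

Does that figure depend on where the count begins? Starting at the reactant end of the path yields a barrier of 30.0 kcal/mol at ωB97M-V/def2-TZVP//B3LYP-D3(BJ)/def2-SVP in the gas phase, in electronic energy, above the complex of the two partners. How far apart do the two starting points lie? Counted from the complex of the two partners the barrier in electronic energy at B3LYP-D3(BJ)/def2-SVP in the gas phase is 4.8 kcal/mol higher than counted from the separated molecules. Keep basis-set superposition in mind: with a double-zeta basis, partners that sit close use each other's basis functions, so the complex and the saddle point both come out a few kcal/mol too low relative to the separated molecules.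

What happens when the method is changed? Keeping the structures of the saddle point and of the minima on both sides as B3LYP-D3(BJ)/def2-SVP gave them, the barrier in electronic energy above the separated molecules in the gas phase is 20.5 kcal/mol at B3LYP-D3(BJ)/def2-SVP, 26.0 kcal/mol at B3LYP/6-31G(d), 24.6 kcal/mol at B3LYP-D3(BJ)/def2-TZVP, 18.5 kcal/mol at PBE0-D3(BJ)/def2-SVP and 27.1 kcal/mol at ωB97M-V/def2-TZVP. Each of these can be checked against the reference on its own terms. With B3LYP-D3(BJ)/def2-SVP as the reference, B3LYP/6-31G(d)//B3LYP-D3(BJ)/def2-SVP gives a barrier, counted from the separated molecules, that is 5.5 kcal/mol higher, in electronic energy in the gas phase. Next, with B3LYP-D3(BJ)/def2-SVP as the reference, B3LYP-D3(BJ)/def2-TZVP//B3LYP-D3(BJ)/def2-SVP gives a barrier, counted from the separated molecules, that is 4.1 kcal/mol higher, in electronic energy in the gas phase. And for the remaining functional, with B3LYP-D3(BJ)/def2-SVP as the reference, PBE0-D3(BJ)/def2-SVP//B3LYP-D3(BJ)/def2-SVP gives a barrier, counted from the separated molecules, that is 2.0 kcal/mol lower, in electronic energy in the gas phase.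

Does a surrounding continuum move the barrier? The barrier, counted from the separated molecules, moves by 1.0 kcal/mol on the way from the gas phase into a conductor-like polarizable continuum model of acetonitrile, at B3LYP-D3(BJ)/def2-SVP, in electronic energy: the two values count as about the same. The second model of that solvent deserves the same check: the barrier, counted from the separated molecules, moves by 0.5 kcal/mol on the way from the gas phase into the SMD (solvation model based on density) continuum model of acetonitrile, at B3LYP-D3(BJ)/def2-SVP, in electronic energy: the two values count as about the same. Now the other solvent: the barrier, counted from the separated molecules, moves by 0.5 kcal/mol on the way from the gas phase into a conductor-like polarizable continuum model of toluene, at B3LYP-D3(BJ)/def2-SVP, in electronic energy: the two values count as about the same. Its second model remains to be asked: the barrier, counted from the separated molecules, moves by 0.1 kcal/mol on the way from the gas phase into the SMD (solvation model based on density) continuum model of toluene, at B3LYP-D3(BJ)/def2-SVP, in electronic energy: the two values count as about the same.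

Where does the step lead? The path ends with a reaction energy of -17.2 kcal/mol at ωB97M-V/def2-TZVP//B3LYP-D3(BJ)/def2-SVP in the gas phase, in electronic energy, between the minima at the two ends of the path. The reference functional gives a reaction energy of -16.4 kcal/mol at B3LYP-D3(BJ)/def2-SVP in the gas phase, in electronic energy, between the minima at the two ends of the path. A further count yields a reaction energy of -29.5 kcal/mol at ωB97M-V/def2-TZVP//B3LYP-D3(BJ)/def2-SVP in the gas phase, in electronic energy, between the separate, relaxed molecules of the two sides. The blind forecast of -19.0 kcal/mol for the reaction energy in electronic energy between the separate, relaxed molecules of the two sides at ωB97M-V/def2-TZVP//B3LYP-D3(BJ)/def2-SVP in the gas phase lies 10.5 kcal/mol over the calculated value.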